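Student: Here is the step, `Brc1ccc(C2([S@H+:5][SiH2-:7])CC2)cc1>>Brc1ccc(C2([S:5][SiH3:7])CC2)cc1`: what happens to H5 as it crosses over?

Tutor: How far has H5 got on its way from S5 to Si7 when the system stands at the saddle point? Let us read the drawing before we answer that. The step drawn here, read from left to right, is a shift of a hydrogen from sulfur to silicon in the Lewis adduct of a silylene with a single thiol molecule, the second half of the insertion into the S-H bond, computed in the gas phase.

On the left, S5 carries three bonds: to H5, to Si7 and to a ring carbon. That ring is a cyclopropane, and the same carbon also holds a para-bromophenyl group. S5 is drawn with a positive formal charge and Si7 with a negative one, and Si7 holds two hydrogens. On the right both formal charges are gone, Si7 holds three hydrogens and S5 holds none. So Si7-H5 forms and S5-H5 breaks. That leaves several open questions. Do these two changes keep pace at the saddle point? What has become of the drawn charges there? How high is the pass, and where does the step end?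

Start with the distances. The path runs from an S5-H5 distance of 1.36 Å at the reactant end of the path to an Si7-H5 distance of 1.49 Å at the product end of the path. In between stand Si7-H5 at 1.67 Å and S5-H5 at 1.61 Å at the transition state.

Distances alone leave the progress of each bond open, so we turn to bond orders and charges; charges are IAO charges and bond orders are Wiberg bond orders in the IAO basis, at B3LYP-D3(BJ)/def2-SVP. The saddle point carries a bond order of 0.52 for Si7-H5 at the transition state and a bond order of 0.45 for S5-H5. On average the two forming and breaking bonds stand at 56% of their change in bond order. At the transition state, Si7-H5 and S5-H5 are about equally far along, and the transition state is central. Si7-S5, drawn single on both sides, carries a bond order of 0.74 for Si7-S5 at the transition state.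

And the drawn charges? For the silicon, the calculation has a charge of -0.08 e on Si7 at the reactant end of the path beside a charge of 0.17 e on Si7 at the transition state. For the sulfur, the pair is a charge of 0.23 e on S5 at the reactant end of the path and a charge of -0.01 e on S5 at the transition state.

Now for the height of the pass. Here, unless something else is named, barriers are counted from the reactant at its lowest located minimum and given in enthalpy, in the gas phase, at PBE0-D3(BJ)/def2-SVP//B3LYP-D3(BJ)/def2-SVP. The calculation gives a barrier that comes to 12.8 kcal/mol above the reactant at its lowest located minimum, in enthalpy at PBE0-D3(BJ)/def2-SVP//B3LYP-D3(BJ)/def2-SVP in the gas phase. The step ends with a -44.6 kcal/mol reaction energy between the reactant and the product, each at its lowest located minimum, in enthalpy at PBE0-D3(BJ)/def2-SVP//B3LYP-D3(BJ)/def2-SVP in the gas phase.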